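The groups around the reacting atoms can be read directly from `CO[C:5]1=[CH:6][C@H:7]2[O:8][C:4](=O)[C@@H:3]1[C:2](Br)=[C:11]2C>>CO[c:5]1[cH:6][cH:7][c:11](C)[c:2](Br)[cH:3]1.O=[C:4]=[O:8]`. The reactant holds a six-membered carbon ring, C2, C3, C5, C6, C7 and C11, and C3 and C7 are joined across it through C4 and O8. C4 carries a carbonyl oxygen and is single-bonded to O8. C3 bears one hydrogen; its ring neighbours are C5, which carries the methoxy group, and C2, which carries bromine. C7 also bears one hydrogen; its ring neighbours are C6, which carries a hydrogen, and C11, which carries the methyl group. The ring has two double bonds, C5-C6 and C2-C11. C3-C4 breaks and C7-O8 breaks, and C4 and O8 depart with the carbonyl oxygen as carbon dioxide, in which O8-C4 rises to a double bond. The six-carbon ring becomes a benzene ring, in which C3 and C7 each now bear a hydrogen as their one group off the ring. Its bonds C3-C5, C3-C2, C6-C7 and C7-C11 gain double-bond character.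

The numbers of 47 reactions of our own computing, each, as drawn, a retro-Diels-Alder loss of carbon dioxide from the bicyclic adduct of a 2-pyrone and an alkyne, stand together on a card (a summary in numbers, counted over reactions of one class) of this reaction's class; these reactions all start from the adduct of 2-pyrone, or a 2-pyrone with one group at position 3, 4, 5 or 6, and a disubstituted alkyne; in all they have 11 to 15 non-hydrogen atoms. Electronic energies throughout, at ωB97M-V/def2-TZVP//B3LYP-D3(BJ)/def2-SVP in the gas phase; barriers are measured from the minimum at the reactant end of the path. The card's median barrier is 19.2 kcal/mol, and eight of ten of its barriers lie between 16.9 kcal/mol and 21.3 kcal/mol. How far the median of the others carries as an estimate, the members show: left out in turn and given it, they are missed by 1.9 kcal/mol on the mean; for 68% of them it lies within two kcal/mol. For this reaction the estimate, the median of the other members, is 19.3 kcal/mol. Computed for this reaction itself, the barrier is 18.5 kcal/mol. That lies inside the span of the card's middle eight tenths. The estimate stands 0.8 kcal/mol too high, which is smaller than the 1.9 kcal/mol that the card errs by on the mean. At the saddle point, the card has C3-C4 between 1.67 Å and 1.81 Å in eight of ten reactions and estimates 1.74 Å; calculated: 1.71 Å; the card has C7-O8 between 1.88 Å and 1.96 Å in eight of ten reactions and estimates 1.93 Å; calculated: 1.96 Å.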